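On seeing `C1C[N+:8]([O-:4])=[CH:6]C1.C[C:3]#[C:7]c1ccoc1>>C[C:3]1=[C:7](c2ccoc2)[C@H:6]2CCC[N:8]2[O:4]1`, the forecaster reasoned that everything should turn on how evenly the two new bonds would form and how high the barrier would sit. The step drawn here, read from left to right, is a 1,3-dipolar cycloaddition of a nitrone to an alkyne. Partner A is `[O-:4][N+:8]1=[CH:6]CCC1`, which bears O4, C6 and N8, and partner B is `C[C:3]#[C:7]c1ccoc1`, which bears C3 and C7.

Read the drawing as you would any scheme. C7 carries the furan ring and C3 carries the methyl group. In partner A, C6 and N8 belong to a five-membered ring, and O4 hangs on N8. Two bonds form, C6-C7 and O4-C3. The product carries a new five-membered ring fused to the old one.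

The forecaster mistook C6 for the more nucleophilic end of the dipole, which in a nitrone is the oxygen, and reasoned that C7 could best carry partial charge through its furan ring. On that view, O4 was thought to be the less reactive end toward the methyl-bearing C3. The carbon-carbon bond should therefore be the shorter of the two at the transition state. The forecaster reasoned that the alkyne would have to bend and that it would bring no strong electronic acceleration. It judged that both points should slow the addition a bit. The forecaster pictured a central transition state.

Now the saddle point itself, which the calculation locates with a single imaginary frequency of 406i cm-1. The optimised structure has C6-C7 at 2.21 Å at the transition state. The forecast of 2.15 Å for C6-C7 is 0.06 Å shorter than the calculated value and counts as a hit. On the oxygen side, the structure has O4-C3 at 2.03 Å. The forecast of 2.30 Å for O4-C3 is 0.27 Å longer than the calculated value. The guess that the carbon-carbon bond would be the shorter of the two does not hold. For comparison, the finished ring has C6-C7 at 1.51 Å at the product end of the path and O4-C3 at 1.36 Å.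

How far have the bonds come at that point? The charges are IAO charges and the bond orders are of Wiberg's kind, in the IAO basis, at B3LYP-D3(BJ)/def2-SVP. The saddle point carries a bond order of 0.32 for C6-C7 at the transition state and a bond order of 0.35 for O4-C3. The bonds already present in the partners carry a bond order of 1.37 for C6-N8, a bond order of 2.35 for C7-C3 and a bond order of 1.21 for O4-N8. C6-C7 has made 32% of its change in bond order, and O4-C3 has made 33% of its change in bond order. Along the path C6-C7 and O4-C3 change together, and along the path the bonds change in one stage. The two forming bonds have made 33% of their change in bond order on average at the transition state. The blind forecast that the transition state would be central does not hold: the saddle point is early.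

Between the partners, partner A has given up 0.06 e of charge at the transition state, and partner B has taken up 0.06 e of charge at the transition state. On the orbital side, the gap from the HOMO of partner A to the LUMO of partner B at B3LYP-D3(BJ)/def2-SVP, 5.5 eV, and the gap from the HOMO of partner B to the LUMO of partner A at B3LYP-D3(BJ)/def2-SVP, 5.7 eV, are about the same.

That leaves the energy of the step. To put heights on it: here the level is PBE0-D3(BJ)/def2-TZVP//B3LYP-D3(BJ)/def2-SVP in the gas phase, energies are told in electronic energy and a barrier is measured from the complex of the two partners, save where something else is named. Over the whole step the calculation arrives at a -43.2 kcal/mol reaction energy in electronic energy between the minima at the two ends of the path at PBE0-D3(BJ)/def2-TZVP//B3LYP-D3(BJ)/def2-SVP in the gas phase. Each partner pays to reach its saddle-point shape, and the electronic distortion energy of partner A at B3LYP-D3(BJ)/def2-SVP in the gas phase, 14.3 kcal/mol, and that of partner B, 13.4 kcal/mol, are about the same. The 14.3 kcal/mol of electronic energy to distort partner A, the 13.4 kcal/mol of electronic energy to distort partner B and the electronic interaction energy of -18.4 kcal/mol between them add up to the barrier of 9.3 kcal/mol in electronic energy above the separated molecules at B3LYP-D3(BJ)/def2-SVP in the gas phase. Counted from the complex, the calculation gives a barrier that comes to 18.9 kcal/mol in electronic energy above the complex of the two partners at PBE0-D3(BJ)/def2-TZVP//B3LYP-D3(BJ)/def2-SVP in the gas phase. The blind forecast of 18.0 kcal/mol for the barrier in electronic energy above the complex of the two partners at PBE0-D3(BJ)/def2-TZVP//B3LYP-D3(BJ)/def2-SVP in the gas phase lies 0.9 kcal/mol under the calculated value and counts as a hit.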